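Bonds to track in `C1CC1[N+:3](=[CH2:6])[O-:5].COC[N:7]=[CH2:9]>>COC[N:7]1[O:5][N:3](C2CC2)[CH2:6][CH2:9]1`: C6-C9 and O5-N7 are the two to make, and the double bonds C6-N3 and C9-N7 are the ones to give up, each of which drops to a single bond.

The step drawn here, read from left to right, is a 1,3-dipolar cycloaddition of a nitrone to an imine. This way round is one of two ways in which these two partners could add; calculation alone does not settle which way such partners take in an experiment.

On the left stands the nitrone `[CH2:6]=[N+:3]([O-:5])C1CC1`. Its middle atom N3 carries the formal positive charge and a cyclopropyl group, a three-membered carbon ring. O5, singly bonded to N3, carries the formal negative charge, and C6, the other end of the dipole, is a methylene end with two hydrogens and nothing else on it. The partner is the imine `[CH2:9]=[N:7]COC`: C9 is a methylene end, and N7 holds the methoxymethyl group, whose carbon stands between N7 and the ether oxygen. On the right stands one neutral molecule, `COC[N:7]1[CH2:9][CH2:6][N:3](C2CC2)[O:5]1`, a five-membered ring in the order N7, O5, N3, C6, C9. Both nitrogens in it carry three single bonds, and O5 carries two.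

All energies are electronic energies in the gas phase; the two levels differ in how the energy is computed, not in the structures: the geometries are those of B3LYP-D3(BJ)/def2-SVP; each reaction energy is taken between the separate, relaxed molecules of the two sides. The reaction energy of this step is -1.1 kcal/mol at B3LYP-D3(BJ)/def2-SVP, -3.4 kcal/mol at ωB97M-V/def2-TZVP: a shift of -2.3 kcal/mol. Among the 73 steps counted for this class, the shift has its median at -2.9 kcal/mol; -5.4 kcal/mol to -1.5 kcal/mol holds eight of ten; this step is not among those counted; it lies inside that span. On a further step of the class, its reaction energy at B3LYP-D3(BJ)/def2-SVP less 2.9 kcal/mol stands for the one at ωB97M-V/def2-TZVP; 2.5 kcal/mol is the margin (how far that span reaches from its median); it is the shift's spread that the margin measures: how near either level comes to the true value is another matter. For this step the rule yields -1.1 kcal/mol less 2.9 kcal/mol, that is -4.0 kcal/mol, against -3.4 kcal/mol at ωB97M-V/def2-TZVP, 0.6 kcal/mol away, inside the margin.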